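Which bonds between the labelled atoms have to be made and broken in `C[N+:6]([C-:9](c1ccncc1)[CH:7]=[CH2:1])=[CH2:2]>>C[N:6]1[C:9](c2ccncc2)=[CH:7][CH2:1][CH2:2]1`? As drawn, from left to right, this step is a 1,5-electrocyclisation of a C-vinyl azomethine ylide.

Which bond is new? C2-C1 forms. It joins C2, the methylene end on nitrogen, to C1, the methylene end of the vinyl group. These two carbons stand at the two ends of an open chain of five atoms: C2, N6, C9, C7, C1.

Which bonds change their order? N6-C2 drops to a single bond. C7-C1 drops to a single bond. C9-C7 rises to a double bond. As drawn, the list of changes holds one bond that forms and none that breaks.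

What sits at these atoms in the reactant? N6 carries the formal positive charge and a methyl group, and it is bonded to both C2 and C9. C9 carries the formal negative charge and a pyridine ring, attached through the ring carbon opposite the ring nitrogen. C7 bears one hydrogen, and C1 and C2 bear two hydrogens each. Neither the methyl group nor the pyridine ring has a bond on the list of changes.

What is new in the product `C[N:6]1[CH2:2][CH2:1][CH:7]=[C:9]1c1ccncc1`? It holds a five-membered ring of one nitrogen and four carbons, closed by C2-C1, and it carries no formal charges. C9 now bears the pyridine ring and its double bond to C7, while C1 and C2 are neighbouring ring methylene groups.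

Counted from the reactant at its lowest located minimum: electronic energies, gas phase, geometries from B3LYP-D3(BJ)/def2-SVP throughout.

At B3LYP/def2-SVP this step's barrier is 10.8 kcal/mol, at B3LYP-D3(BJ)/def2-SVP 10.8 kcal/mol: a move by 0.0 kcal/mol. That move has a median of -0.5 kcal/mol in its class (93 steps computed alike) and runs from -1.0 kcal/mol to +0.1 kcal/mol in eight of ten: this step lies inside that span. A small median move, -0.5 kcal/mol: what counts on a next step of this class computed alike is the allowance, 0.6 kcal/mol around the barrier at B3LYP/def2-SVP with the median added: it held in eight of ten or more of these steps. For this step the sum is 10.3 kcal/mol and the barrier at B3LYP-D3(BJ)/def2-SVP 10.8 kcal/mol: 0.5 kcal/mol apart, within the allowance; with nothing added the two barriers lie 0.0 kcal/mol apart; this step is itself among the 93 steps counted.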